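`c1csc([C:1]#[N+:3][O-:4])c1.C[C:8](Br)=[CH2:6]`

Five atoms make up the ring in which the bonds change, C1, N3 and O4 from one molecule and C6 and C8 from the other, in this reaction: `c1csc([C:1]#[N+:3][O-:4])c1.C[C:8](Br)=[CH2:6]>>C[C@:8]1(Br)[O:4][N:3]=[C:1](c2cccs2)[CH2:6]1`. As drawn, from left to right, this step is a 1,3-dipolar cycloaddition of a nitrile oxide to an alkene. Partner A is `[O-:4][N+:3]#[C:1]c1cccs1`, which bears C1, N3 and O4, and partner B is `[CH2:6]=[C:8](C)Br`, which bears C6 and C8. C1 carries the thiophene ring, C8 carries a bromine atom and a methyl group, and C6 is a methylene end. Two bonds have to form, C1-C6 and O4-C8, and C8 in the product is a ring carbon bearing bromine, methyl, O4 and C6. C6-C8 drops to a single bond. C1-N3 is drawn triple in partner A and double in the product, while O4-N3 is drawn single on both sides. How long are the new bonds at the saddle point, how far has each come, and do they change in one stage or in two?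

Charges are IAO charges and bond orders are Wiberg bond orders in the IAO basis, at B3LYP-D3(BJ)/def2-SVP. The saddle point shows C1-C6 at 2.18 Å and O4-C8 at 2.41 Å at the transition state. The two new bonds have a bond order of 0.31 for C1-C6 and a bond order of 0.19 for O4-C8. The ring also holds a bond order of 2.02 for C1-N3 and a bond order of 1.62 for C6-C8, and the link between oxygen and nitrogen has a bond order of 1.42 for O4-N3. The path ends with C1-C6 at 1.51 Å at the product end of the path and O4-C8 at 1.40 Å. The two forming bonds have made 25% of their change in bond order on average at the transition state, and the transition state is early. Along the path C1-C6 changes before O4-C8, and along the path the bonds change in one stage.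

Which partner gives electrons to the other? The gap from the HOMO of partner B to the LUMO of partner A at B3LYP-D3(BJ)/def2-SVP, 5.1 eV, is smaller than the gap from the HOMO of partner A to the LUMO of partner B at B3LYP-D3(BJ)/def2-SVP, 6.2 eV. In the calculation, partner A has taken up 0.04 e of charge at the transition state, and partner B has given up 0.04 e of charge at the transition state.

What does it cost to bend each partner into shape, and how high is the climb? Unless the sentence names something else, read every energy as electronic energy at ωB97M-V/def2-TZVP on geometries from B3LYP-D3(BJ)/def2-SVP in the gas phase and every barrier as measured from the separated molecules. For the bending, the 18.6 kcal/mol of electronic energy to distort partner A, the 5.2 kcal/mol of electronic energy to distort partner B and the electronic interaction energy of -13.6 kcal/mol between them add up to the barrier of 10.2 kcal/mol in electronic energy above the separated molecules at B3LYP-D3(BJ)/def2-SVP in the gas phase. The calculation puts the climb at a 14.6 kcal/mol barrier above the separated molecules, in electronic energy at ωB97M-V/def2-TZVP//B3LYP-D3(BJ)/def2-SVP in the gas phase. The step ends with a reaction energy of -54.8 kcal/mol between the separate, relaxed molecules of the two sides, in electronic energy at ωB97M-V/def2-TZVP//B3LYP-D3(BJ)/def2-SVP in the gas phase.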